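Start with what sits around the reacting atoms in the step on the board: `O=Cc1ccc(/[N:5]=[CH:9]/[O:1][c:2]2ccccc2)cc1>>O=Cc1ccc([N:5]([CH:9]=[O:1])[c:2]2ccccc2)cc1`. On the left, O1 carries a phenyl ring through the ring carbon C2, and on its other side O1 is joined to C9. C9 bears one hydrogen and a double bond to N5, and N5 carries a second benzene ring, one with an aldehyde group at the position opposite N5. The step drawn here, read from left to right, is a Chapman rearrangement.

What is the reactant, then? It is an aryl formimidate: C9 is the carbon of the formimidate unit, held between O1 and N5, and the two benzene rings are linked through the chain C2, O1, C9, N5. Look at the ends of that chain. C2 stands at one end and N5 at the other, with O1 and C9 between them. Count the neighbours of N5 on the left: you find two, the ring and C9. Formal charges? Neither side of the arrow carries any.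

Which bonds change? Four of them, all among these four labelled atoms. C2-N5 forms, joining the phenyl ring directly to nitrogen. C2-O1 breaks, and the phenyl ring is lost from oxygen. O1-C9 rises to a double bond. C9-N5 drops to a single bond. What about the rest of the molecule? The aldehyde group and the hydrogen on C9 appear on both sides of the arrow as they stand.

And the product? It is a formamide in which N5 bears both benzene rings and C9, while O1 bears C9 alone.

Both barriers are electronic energies in the gas phase, counted from the reactant at its lowest located minimum, on geometries from B3LYP-D3(BJ)/def2-SVP. -3.4 kcal/mol: by so much this step's barrier moves from M06-2X/def2-TZVP, 48.8 kcal/mol, to ωB97M-V/def2-TZVP, 45.4 kcal/mol. Over 102 steps of the class, computed alike, that change has a median of -3.0 kcal/mol; its middle eight tenths run from -3.7 kcal/mol to -2.7 kcal/mol: this step lies inside that span. For a next step of this class computed alike: add the class's median to the barrier at M06-2X/def2-TZVP and allow for 0.7 kcal/mol: so near the sum came to the barrier at ωB97M-V/def2-TZVP in eight of ten or more of these steps. Held against this step: the sum, 45.8 kcal/mol, lies 0.4 kcal/mol from the barrier at ωB97M-V/def2-TZVP, 45.4 kcal/mol: inside the allowance.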